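`C1CC1[N+:2](=[CH2:5])[O-:3].CC/[CH:4]=[CH:1]/C=O`

Two bonds have to be made, C5-C4 and O3-C1. C5-N2 drops to a single bond, and C4-C1 drops to a single bond. Nothing may be taken on trust beyond that, so the atoms come next. The whole change, with its labels, is `C1CC1[N+:2](=[CH2:5])[O-:3].CC/[CH:4]=[CH:1]/C=O>>CC[C@H:4]1[CH2:5][N:2](C2CC2)[O:3][C@@H:1]1C=O`.

What does each partner bring? `C1CC1[N+:2](=[CH2:5])[O-:3]` brings the methylene end C5, the nitrogen N2 with its cyclopropyl ring and formal positive charge, and the oxygen O3 with its formal negative charge. `CC/[CH:4]=[CH:1]/C=O` brings C4, which carries the ethyl group, and C1, which carries the formyl group. The labels fix the pairing: C5 goes to C4, and O3 goes to C1. In `CC[C@H:4]1[CH2:5][N:2](C2CC2)[O:3][C@@H:1]1C=O` the atoms C4, C5, N2, O3 and C1 make up a ring of five atoms. The ethyl group remains on C4, the formyl group on C1 and the cyclopropyl ring on N2. The transition state in the calculation is endo, with the formyl group s-cis to the reacting C4-C1 double bond.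

The drawings give the two ends and only the ends. Three things have to be known about the way between them. How high is the barrier? Where on the path does the transition state lie? And do the two new bonds change together, or one after the other?

The terms need fixing before any number can count: what follows is electronic energy at B3LYP-D3(BJ)/def2-SVP in the gas phase wherever nothing else is named, with each barrier counted from the complex of the two partners. For the bonds, the bond orders are of Wiberg's kind, in the IAO basis.

What to look at to begin with is the pair of distances between the atoms that must join, with the energy beside them. At 25% of the stretch of the path in which the bonds change the electronic energy at B3LYP-D3(BJ)/def2-SVP in the gas phase is 8.2 kcal/mol above the complex of the two partners, with C5-C4 at 2.36 Å (bond order 0.19), O3-C1 at 2.49 Å (0.10).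

The next place to inspect is the top of the climb. Where is it? The transition state lies at 44% of the stretch of the path in which the bonds change. How high is it? The climb comes out as a barrier of 11.5 kcal/mol in electronic energy above the complex of the two partners at B3LYP-D3(BJ)/def2-SVP in the gas phase. Beside it stands a barrier of 15.6 kcal/mol in electronic energy above the complex of the two partners at ωB97M-V/def2-TZVP//B3LYP-D3(BJ)/def2-SVP in the gas phase.

A position on the path is worth little until it is set against the bond changes themselves. How far have those changes come at the top? Judged by how far the bond changes have come, the transition state is early. Which of the two new bonds has come further there? At the transition state, O3-C1 is less advanced than C5-C4.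

That describes one place only, and the sceptic wants the whole stretch. Does the path pass through one stage of bond change, or several? Along the path the bonds change in one stage. And what of the sequence of the two new bonds? Along the path O3-C1 lags behind C5-C4. Where does each of them reach its midpoint? C5-C4 is half changed at 44% of the stretch of the path in which the bonds change, and O3-C1 is half changed at 71% of that stretch.

One check remains, at the product end of the stretch, where the same two distances and the energy have to be read once again. At 98% of the stretch of the path in which the bonds change the electronic energy at B3LYP-D3(BJ)/def2-SVP in the gas phase is 8.6 kcal/mol below the complex of the two partners, with C5-C4 at 1.56 Å (bond order 0.95), O3-C1 at 1.54 Å (0.85).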